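At the reacting atoms of `C[N+:8](=[CH2:4])[N-:6]C(=O)C(F)(F)F.FC(F)C[C:5]#[CH:3]>>C[N:8]1[CH2:4][C:5](CC(F)F)=[CH:3][N:6]1C(=O)C(F)(F)F`, N6 carries a trifluoroacetyl group and N8 carries a methyl group. C4 is a methylene end with two hydrogens, C3 is the alkyne end with one hydrogen, and C5 carries a methylene group that leads to a difluoromethyl end. The step drawn here, read from left to right, is a 1,3-dipolar cycloaddition of an azomethine imine to an alkyne. One reactant, `[CH2:4]=[N+:8](C)[N-:6]C(=O)C(F)(F)F`, is an open-chain molecule with two formal charges: N8 is positive and doubly bonded to C4, and its direct neighbour N6 is negative. The other reactant, `[CH:3]#[C:5]CC(F)F`, is a terminal alkyne, with the triple bond between C5 and C3. The product, `C[N:8]1[CH2:4][C:5](CC(F)F)=[CH:3][N:6]1C(=O)C(F)(F)F`, is one neutral molecule built around a five-membered ring of N8, C4, C5, C3 and N6. Two bonds are new on the product side: C4-C5 forms, and N6-C3 forms. The methylene end C4 is now attached to the substituted alkyne carbon C5, while N6 is attached to the hydrogen-bearing carbon C3. No bond is gone outright, but two multiple bonds lose one bond each. C4-N8 drops to a single bond, and C5-C3 drops to a double bond. In the ring, C4 is a methylene group between N8 and C5. Both formal charges of the open-chain reactant are gone from the drawing of the product.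

The two levels differ in how the energy is computed, not in the structures: the geometries are those of B3LYP-D3(BJ)/def2-SVP; the energies are electronic, in the gas phase; a reaction energy is the difference between the separate, relaxed molecules of the two sides. The reaction energy of this step is -62.1 kcal/mol at B3LYP-D3(BJ)/def2-SVP, -58.9 kcal/mol at ωB97M-V/def2-TZVP: the reaction energy shifts by +3.2 kcal/mol. For this class (448 counted steps), the median shift is +1.9 kcal/mol, with eight of ten between +0.8 kcal/mol and +3.0 kcal/mol; this step, one of those counted, lies over that span. With a further step of this class in hand, the class's rule gives that step's reaction energy at ωB97M-V/def2-TZVP as the one at B3LYP-D3(BJ)/def2-SVP plus 1.9 kcal/mol, with a margin of 1.1 kcal/mol, as far as that span reaches from the median; the margin is on the shift between the two levels alone, not on how accurate either level is; the margin, 1.1 kcal/mol, is more than half of the median's 1.9 kcal/mol: the rule tells which way the reaction energy shifts rather than by how much. On this step: -62.1 kcal/mol plus 1.9 kcal/mol gives -60.2 kcal/mol, where ωB97M-V/def2-TZVP gives -58.9 kcal/mol, a gap of 1.3 kcal/mol, outside the margin; if the 1.9 kcal/mol is left out, the gap comes to 3.2 kcal/mol.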